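`C[O:7][C:3]Cc1cccc(F)c1.C[SiH3:8]`

A methoxy group, through O7, and a methylene group sit on C3, and a methyl group sits on Si8: here is the step as drawn, `C[O:7][C:3]Cc1cccc(F)c1.C[SiH3:8]>>C[O:7][C@@H:3](Cc1cccc(F)c1)[SiH2:8]C`.

As drawn, from left to right, this step is an insertion of a singlet carbene into the Si-H bond of a hydrosilane.

What do you have on the left? The carbene `C[O:7][C:3]Cc1cccc(F)c1` has C3 bonded to two neighbours: O7, which carries a methyl group, and a methylene carbon. That methylene carbon bears a benzene ring with a fluorine at the meta position. The other reactant, `C[SiH3:8]`, is methylsilane: Si8 holds a methyl group and three hydrogens, and one of those hydrogens is H8. And what do you have on the right? You have a single molecule, `C[O:7][C@@H:3](Cc1cccc(F)c1)[SiH2:8]C`. Which bonds are new there? C3-Si8 forms, and C3-H8 forms. Which bond is gone? Si8-H8 breaks, and H8 passes from Si8 to C3. What do you see at the two reacting atoms now? C3 bears four different groups, and the product is drawn with a defined configuration at that carbon. Si8 has C3 in the place of H8.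

The energies are electronic, in the gas phase; a reaction energy is the difference between the separate, relaxed molecules of the two sides; only the level of the energy changes: the geometries are those of B3LYP-D3(BJ)/def2-SVP. This step's reaction energy reads -75.4 kcal/mol at B3LYP-D3(BJ)/def2-SVP and -71.3 kcal/mol at B3LYP-D3(BJ)/def2-TZVP; that is a shift of +4.1 kcal/mol. Among the 39 steps counted for this class, the shift has a median of +4.1 kcal/mol, eight of ten from +3.0 kcal/mol to +4.9 kcal/mol; among those counted, this step lies inside that span. With a further step of this class in hand, add 4.1 kcal/mol to the value at B3LYP-D3(BJ)/def2-SVP, and the result estimates its reaction energy at B3LYP-D3(BJ)/def2-TZVP, allowing 1.1 kcal/mol, that span's farthest reach from its median; what the margin covers is the shift's spread among the counted steps, not the error of either level. On this step -75.4 kcal/mol plus 4.1 kcal/mol gives -71.3 kcal/mol, which is the value computed at B3LYP-D3(BJ)/def2-TZVP to the tenth.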